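I take the step as drawn: `C[S:9]CC1CC1.C/C=C/[CH2:1][Br:5]>>C/C=C/[CH2:1][S@@+:9](C)CC1CC1.[Br-:5]`. The forecaster reasoned at once that sulfur would attack C1 from the back side while bromide left. The step drawn here, read from left to right, is a bimolecular alkylation of a sulfide by an alkyl halide to a sulfonium salt. Partner A is `C[S:9]CC1CC1`, which bears S9, and partner B is `C/C=C/[CH2:1][Br:5]`, which bears C1 and Br5.

I check the drawing atom by atom. S9 carries a methyl group and a cyclopropylmethyl group. C1 is a methylene carbon. It is joined to Br5 and to the propenyl chain. S9-C1 forms. C1-Br5 breaks. Two neutral molecules stand on the left. A sulfonium cation and a bromide ion stand on the right.

Now I follow the reasoning toward a barrier. The forecaster reasoned that the neutral partners would end as a separated ion pair, so a polar solvent should help the transition state. It reasoned that the double bond should conjugate with the developing p orbital at C1 and lower the barrier. The forecaster reasoned that neither the propenyl group nor the cyclopropyl ring would stand in the way of the attack. It thought the soft sulfur lone pair would suit a soft carbon with bromide leaving. The forecaster judged that a sulfide would be no strong nucleophile. It concluded with a single figure for the barrier above the encounter complex.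

Then the geometry. The forecaster expected the two partial bonds to be stretched by comparable fractions. It guessed a length for each of them. The forecaster reasoned that allylic help and a solvent-assisted ionization would leave the transition state neither clearly early nor late. It concluded that the transition state would be central.

I turn to the calculation. What follows is electronic energy at B3LYP-D3(BJ)/def2-TZVP on geometries from B3LYP-D3(BJ)/ma-def2-SVP (with p functions on hydrogen) in a conductor-like polarizable continuum model of acetonitrile wherever nothing else is named, with each barrier counted from the complex of the two partners; the geometries were optimised in that medium too. I start at the ends of the path. The step comes with a reaction energy in electronic energy between the minima at the two ends of the path at B3LYP-D3(BJ)/def2-TZVP//B3LYP-D3(BJ)/ma-def2-SVP (with p functions on hydrogen) in a conductor-like polarizable continuum model of acetonitrile that comes to -11.7 kcal/mol. How high is the climb between them? The calculation gives a 7.9 kcal/mol barrier in electronic energy above the complex of the two partners at B3LYP-D3(BJ)/def2-TZVP//B3LYP-D3(BJ)/ma-def2-SVP (with p functions on hydrogen) in a conductor-like polarizable continuum model of acetonitrile. The blind forecast of 19.0 kcal/mol for the barrier in electronic energy above the complex of the two partners at B3LYP-D3(BJ)/def2-TZVP//B3LYP-D3(BJ)/ma-def2-SVP (with p functions on hydrogen) in a conductor-like polarizable continuum model of acetonitrile came out 11.1 kcal/mol too high.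

Next I go to the saddle point. It carries a single imaginary frequency of 191i cm-1. The three reacting atoms make an angle S9-C1-Br5 of 159° at the transition state. Of the stretching of the two forming and breaking bonds in the imaginary mode, S9-C1 makes up 53%.

I take the lengths one bond at a time. The breaking bond starts out with C1-Br5 measuring 2.03 Å at the reactant end of the path and stands with C1-Br5 measuring 2.65 Å at the transition state. The forecast of 2.42 Å for C1-Br5 came out 0.23 Å too short. I move to the forming bond. The optimised structures give S9-C1 measuring 1.86 Å at the product end of the path and S9-C1 measuring 2.75 Å at the transition state. The forecast of 2.40 Å for S9-C1 came out 0.35 Å too short.

Charge and bond order come now. The bond orders are of Wiberg's kind, in the IAO basis and the charges are IAO charges, at B3LYP-D3(BJ)/ma-def2-SVP (with p functions on hydrogen). At the leaving atom I compare Br5 with a charge of -0.18 e at the reactant end of the path with Br5 with a charge of -0.69 e at the transition state. At the attacking atom I compare S9 with a charge of 0.01 e at the reactant end of the path with S9 with a charge of 0.19 e at the transition state. Partner A has given up 0.22 e of charge at the transition state, and partner B has taken up 0.22 e of charge at the transition state.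

How far has each bond come? I read a bond order of 0.23 for S9-C1 at the transition state and a bond order of 0.35 for C1-Br5. S9-C1 has made 24% of its change in bond order, and C1-Br5 has made 62% of its change in bond order. On average the two forming and breaking bonds stand at 43% of their change in bond order. The blind forecast that the transition state would be central holds: the saddle point is central. On the same geometries the more reliable ωB97M-V/def2-TZVP gives this step a barrier of 15.3 kcal/mol.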